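Drawn as `CCOC(=O)/[C:4]([CH:2]=[CH2:3])=[CH:1]/[C:9](C)=[C:6]=O>>CCOC(=O)[C:4]1=[CH:2][CH2:3][C:6](=O)[C:9](C)=[CH:1]1`, the reactant ends on one side in the ketene carbon C6, doubly bonded to oxygen and to C9, and on the other in the methylene end C3, doubly bonded to C2. The step drawn here, read from left to right, is a six-electron ring closure of a dienylketene to a cyclohexa-2,4-dienone. In the reactant, C9 bears a methyl group and is singly bonded to C1, which carries one hydrogen and a double bond to C4. C4 bears the ethyl ester group and is singly bonded to C2. The product is a six-membered carbocyclic ketone with two ring double bonds. The one new bond is C6-C3, a carbon-carbon single bond between the ketene carbon and the methylene end, and no bond breaks as drawn. C6-C9 drops to a single bond, C1-C4 drops to a single bond, and C2-C3 drops to a single bond. C9-C1 rises to a double bond, and C4-C2 rises to a double bond. On the product side, C6 is a ketone carbonyl carbon bonded to C3 and C9, and C3 is a ring methylene carbon bonded to C2 and C6. C9 keeps its methyl group and C4 its ester group, each now on a ring alkene carbon. The geometries come from B3LYP-D3(BJ)/def2-SVP and stay the same at both levels; a reaction energy is the difference between the minima at the two ends of the path; the energies are electronic, in the gas phase. At M06-2X/def2-TZVP this step's reaction energy is -31.2 kcal/mol; at ωB97M-V/def2-TZVP it is -33.0 kcal/mol; the shift is -1.8 kcal/mol. Within the class, over 67 counted steps, the shift has a median of -2.0 kcal/mol, eight of ten from -2.4 kcal/mol to -1.8 kcal/mol; among those counted, this step lies at the upper end of that span. Given a further step of the class, the estimate of the reaction energy at ωB97M-V/def2-TZVP is the value at M06-2X/def2-TZVP less 2.0 kcal/mol, allowing 0.4 kcal/mol (how far that span reaches from its median); such a margin covers the move from one level to the other and says nothing of the error left at the second. Applied to this step, the rule turns -31.2 kcal/mol into -33.2 kcal/mol (less 2.0 kcal/mol); the value computed at ωB97M-V/def2-TZVP is -33.0 kcal/mol; the two values lie 0.2 kcal/mol apart, inside the margin.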